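`c1coc([C:2]([CH:9]=[CH2:7])=[O:3])c1.C1C[CH:6]=[CH:4]O1`

Ring of six reacting atoms at the saddle point, going round: O3, C2, C9, C7, C4, C6, in the step `c1coc([C:2]([CH:9]=[CH2:7])=[O:3])c1.C1C[CH:6]=[CH:4]O1>>c1coc([C:2]2=[CH:9][CH2:7][C@@H:4]3OCC[C@@H:6]3[O:3]2)c1`. The transition state of this step is exo.

Left side first, two molecules. `[CH2:7]=[CH:9][C:2](=[O:3])c1ccco1` is a vinyl ketone with a furan ring on the carbonyl carbon: C2 is double-bonded to O3 and single-bonded to C9, and C9 is double-bonded to the terminal methylene carbon C7. `[CH:6]1=[CH:4]OCC1` is a dihydrofuran, a five-membered ring with one oxygen, and its one double bond is C4-C6. Right side, `[CH:9]1=[C:2](c2ccco2)[O:3][C@H:6]2CCO[C@H:4]2[CH2:7]1`: the furan ring is still there, still on C2, and a six-membered ring runs through O3, C2, C9, C7, C4 and C6. That ring shares the C4-C6 bond with the five-membered ring of the former dihydrofuran, so the product is a fused bicycle.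

As drawn, from left to right, this step is a hetero-Diels-Alder reaction of a heterodiene with an alkene.

Sorting the atoms for my own use: the heterodiene is the chain O3, C2, C9, C7 in `[CH2:7]=[CH:9][C:2](=[O:3])c1ccco1`, and the alkene is C4-C6 in `[CH:6]1=[CH:4]OCC1`. Two bonds form, C7-C4 and O3-C6, and both link the two molecules. Nothing is marked as breaking. The rest is a shift of order inside the chain and the alkene. C9-C2 rises to a double bond. C7-C9 drops to a single bond. C2-O3 drops to a single bond. C4-C6 drops to a single bond. In the product, then, O3 sits on a carbon of the new double bond, and C2 still carries the furan ring.

What the reacting atoms bear, as drawn. C2 carries the furan ring, attached through the furan carbon next to the furan oxygen. C9 carries one hydrogen and C7 carries two, so the far end of the chain is a bare methylene. On the alkene, C4 carries one hydrogen and the ring oxygen of the dihydrofuran. C6 carries one hydrogen and a ring methylene. So the new bond C7-C4 ends on the carbon bonded to the ring oxygen, and the new bond O3-C6 ends on the carbon bonded to the ring methylene. C4 and C6 are both drawn as stereocentres in the product.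

Next question: how far along its path does the saddle point of this step lie, and where does that put the step among its class?

How far a bond has come means the share that it has made of its change in Wiberg bond order between the path's two ends; energies are electronic, at B3LYP-D3(BJ)/def2-SVP, in the gas phase, counted from the complex of the two partners. The barrier comes to 26.1 kcal/mol, the reaction energy to -19.2 kcal/mol. At the saddle point C7-C4 measures 2.08 Å (bond order 0.43) and O3-C6 measures 2.08 Å (bond order 0.33). On the mean the two forming bonds have come 40% of their way at the saddle point; the 165 steps of its class computed alike show a median of 35%, eight of ten between 28% and 42%: this step lies inside that span. Up to a reaction energy of -29.0 kcal/mol, their median, these steps make up the more downhill half, with saddle points at a median of 30%; the other half at 39%: in this class the bonds have come less far at the saddle points of the more downhill steps; this step is of the less downhill half. Its class beside two others computed alike, in the order of their median reaction energies; each gives that median and the median of how far the bonds have come at the saddle points: 165 steps of the kind a Curtius rearrangement: -47.7 kcal/mol, 35%; this step's own class, 165 steps: -29.0 kcal/mol, 35%; 90 steps of the kind a retro-Diels-Alder loss of an alkyne from a 7-oxanorbornadiene to a furan: +11.2 kcal/mol, 60%. In 63 of every 100 steps of this step's class the bond that stands in C7-C4's place is further along at the saddle point than the one in O3-C6's, in 0 the other way round; in 37 the two are level or no call can be made; for this step no call can be made. Eight of ten or more of the steps of this step's class keep within 7 points of its median; allow for as much on a next step of the class; less far the more downhill that next step is. At the more reliable ωB97M-V/def2-TZVP the median reaction energy for the Curtius rearrangement would be about -56 kcal/mol in place of -47.7 kcal/mol.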